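`C[C:4](=[CH2:7])/[CH:8]=[CH:1]/Cl.O=C[CH:2]=[CH2:3]>>C[C:4]1=[CH:8][C@@H:1](Cl)[CH2:3][C@@H:2](C=O)[CH2:7]1`

`C[C:4](=[CH2:7])/[CH:8]=[CH:1]/Cl.O=C(C(F)(F)F)[CH:2]=[CH2:3]>>C[C:4]1=[CH:8][C@H:1](Cl)[CH2:3][C@H:2](C(=O)C(F)(F)F)[CH2:7]1`

As drawn, from left to right, either reaction is a Diels-Alder reaction.

The single change between the two structures is the group on C2 of the alkene partner: the formyl member carries a formyl group there, and the trifluoroacetyl member carries a trifluoroacetyl group, whose carbonyl carbon bears a trifluoromethyl group in place of the formyl hydrogen. In the formyl member the alkene is propenal. In both members the alkene double bond is C2-C3, with C3 as its methylene end. Both members share one diene, the four-carbon chain C7, C4, C8, C1, with double bonds C7-C4 and C8-C1, a methyl group on C4 and a chlorine atom on C1. Two bonds form in each reaction: C7-C2 and C1-C3. C7-C4, C8-C1 and C2-C3 each drop to a single bond, and C4-C8 rises to a double bond. No connection between atoms is lost. The changed group stands directly on C2, an atom that gains a bond. Each product is a six-membered carbon ring of C4, C8, C1, C3, C2 and C7, with its double bond at C4-C8, the methyl group on C4, the chlorine atom on C1 and the member's own group on C2.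

Both members' barriers are counted from the separated molecules; which barrier is the lower is said only for gaps over 1.0 kcal/mol; all barriers here are electronic energies from one level, B3LYP-D3(BJ)/def2-SVP; both media use one set of geometries, optimised in the gas phase.

In the gas phase the barrier is 9.7 kcal/mol for the formyl member and 4.8 kcal/mol for the trifluoroacetyl member; the trifluoroacetyl member's is the lower by 4.9 kcal/mol.

In a conductor-like polarizable continuum model of acetonitrile one finds a barrier of 10.2 kcal/mol for the formyl member and of 4.7 kcal/mol for the trifluoroacetyl member, a gap of 5.5 kcal/mol with the trifluoroacetyl member as the lower.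

With the change of medium the formyl member's barrier moves by +0.5 kcal/mol and the trifluoroacetyl member's by -0.1 kcal/mol; the gap between the two, counted as the trifluoroacetyl member's barrier less the formyl member's, changes from -4.9 kcal/mol to -5.5 kcal/mol, by 0.6 kcal/mol.

With 3,860 pairs of 4,097 reactions of this class counted, the same change of medium moves a barrier by 0.8 kcal/mol in the median and a pair's gap by 0.4 kcal/mol, sizes without sign; eight of ten gaps move by 1.0 kcal/mol or less; taken over the 2,234 pairs whose gap is called in the gas phase: the same order in the conductor-like model of acetonitrile in 1,898, the other order in 3, too close to call in 333; the class's count takes in this pair too.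

For a further pair of this class, what the gap is in the gas phase serves as the estimate in the conductor-like model of acetonitrile, and eight of ten stay within 1.0 kcal/mol of that; a single barrier is another matter: its median move, 0.8 kcal/mol, is at least twice the gap's, 0.4 kcal/mol; how true the continuum model is lies outside these numbers.

Worked on this pair: a move of 0.6 kcal/mol, within the allowance of 1.0 kcal/mol; the pair's order holds: the trifluoroacetyl member has the lower barrier in the gas phase and in the conductor-like model of acetonitrile.

How often such an estimate holds was counted on some computed cases of the class; for further cases it may hold less often.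

With the geometries unchanged, a better level, ωB97M-V/def2-TZVP, gives gas-phase barriers of 17.4 kcal/mol for the formyl member and 13.2 kcal/mol for the trifluoroacetyl member.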